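The forecaster thought first that this would be an odd step, with water adding across two neighbouring carbons while a nitrogen moves from one carbon to the other. The drawn structures say what has to happen. The whole change reads `C[C:4](=[O:5])[CH:1](C)[N:9](C)O.[OH2:7]>>C[C:4]([OH:5])([N:9](C)O)[CH:1](C)[OH:7]`. In the starting ketone the nitrogen N9 sits on C1, next to the carbonyl carbon C4. In the product `C[CH:1]([OH:7])[C:4](C)([OH:5])[N:9](C)O` the nitrogen is bonded to C4, the former carbonyl oxygen O5 carries the former H7, and O7 is bonded to C1. To fix the names, partner A is `C[C:4](=[O:5])[CH:1](C)[N:9](C)O`, which bears C1, C4, O5 and N9, and partner B is `[OH2:7]`, which bears H7 and O7.

The forecaster pictured the nitrogen bridging the two carbons while a tight four-centre arrangement would hand over the proton and the oxygen of the water. It reasoned that the methyl groups would give only slight support to positive character growing at C1. It thought that a proton handed over through a lone water molecule would be an awkward affair, and that tying this to the shift of the nitrogen would make it costlier still. The barrier was therefore expected to be very high. For the new bond from carbon to the water oxygen, the forecaster reasoned that the nitrogen should have largely left its old carbon before the oxygen could bind, so that this contact would be advanced yet still long. The bond of the water to its proton was expected to be stretched though still in place, with the proton on its way to the carbonyl oxygen. With making and breaking balanced like that, the forecaster judged that the transition state would be central.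

Now to the geometry of the saddle point, where the reacting atoms form a ring of six atoms. On the side where the water oxygen comes in, the optimised structure has C1-O7 at 2.08 Å at the transition state, against C1-O7 at 1.43 Å at the product end of the path. The blind forecast of 1.85 Å for C1-O7 at the transition state is 0.23 Å shorter than the calculated value. The water's own bond to the proton starts as O7-H7 at 0.98 Å at the reactant end of the path, and the saddle point shows O7-H7 at 1.05 Å at the transition state. On that length, the forecast of 1.20 Å for O7-H7 is 0.15 Å longer than the calculated value and counts as a hit. The proton's new partner is O5, and the calculation finds O5-H7 at 1.52 Å. The nitrogen is caught between its two carbons, with C4-N9 at 1.53 Å and C1-N9 at 2.03 Å.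

How far has each bond come? A word on the bookkeeping: the bond orders are of Wiberg's kind, in the IAO basis and the charges are IAO charges, at B3LYP-D3(BJ)/def2-SVP. For the nitrogen's new bond, C4-N9 has made 82% of its change in bond order at the transition state, and for its old one, C1-N9 has made 64% of its change in bond order. On the water side, C1-O7 has made 31% of its change in bond order, while O7-H7 has made 22% of its change in bond order. For the proton's new bond, O5-H7 has made 28% of its change in bond order. Following the path itself, along the path C4-N9 changes before C1-N9, and along the path O7-H7 lags behind C1-N9. The path runs in one stage. On average the several forming and breaking bonds stand at 45% of their change in bond order at the transition state. Regarding where the saddle point lies along the way, the blind forecast that the transition state would be central holds: the saddle point is central.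

What does the climb cost? The convention comes before any energy: unless something else is named, an energy here is an electronic energy at ωB97M-V/def2-TZVP on geometries from B3LYP-D3(BJ)/def2-SVP in the gas phase, and a barrier is counted from the complex of the two partners. Splitting the energy of the saddle point between the two molecules, the 67.2 kcal/mol of electronic energy to distort partner A, the 3.2 kcal/mol of electronic energy to distort partner B and the electronic interaction energy of -30.8 kcal/mol between them add up to the barrier of 39.6 kcal/mol in electronic energy above the separated molecules at B3LYP-D3(BJ)/def2-SVP in the gas phase. The two ends of the path are linked by a reaction energy in electronic energy between the minima at the two ends of the path at ωB97M-V/def2-TZVP//B3LYP-D3(BJ)/def2-SVP in the gas phase that comes to -2.2 kcal/mol. A second functional on the same geometries yields a 57.9 kcal/mol barrier in electronic energy above the complex of the two partners at M06-2X/def2-TZVP//B3LYP-D3(BJ)/def2-SVP in the gas phase. The reference treatment comes out with a 55.7 kcal/mol barrier in electronic energy above the complex of the two partners at ωB97M-V/def2-TZVP//B3LYP-D3(BJ)/def2-SVP in the gas phase. Against that figure, the blind forecast of 60.0 kcal/mol for the barrier in electronic energy above the complex of the two partners at ωB97M-V/def2-TZVP//B3LYP-D3(BJ)/def2-SVP in the gas phase lies 4.3 kcal/mol over the calculated value.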